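In `C/[CH:6]=[CH:3]/C` each of the two alkene carbons, C6 and C3, carries one methyl group and one hydrogen, and the two methyl groups stand trans across the double bond. In `N#Cc1cccc([C:2](=[O:4])[O:8][OH:5])c1` the terminal oxygen O5 carries H5 and is bound to O8. O8 is bound to the carbonyl carbon C2, which also carries O4 and an aryl ring with a cyano group meta to C2. The whole step is drawn as `C/[CH:6]=[CH:3]/C.N#Cc1cccc([C:2](=[O:4])[O:8][OH:5])c1>>C[C@H:6]1[C@H:3](C)[O:5]1.N#Cc1cccc([C:2]([OH:4])=[O:8])c1`. As drawn, from left to right, this step is an epoxidation of an alkene by a peracid (the Prilezhaev reaction). As drawn, C6-O5, C3-O5 and H5-O4 form, while O5-H5 and O5-O8 break. O8-C2 rises to a double bond, C2-O4 drops to a single bond, and C6-C3 drops to a single bond.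

The forecaster reasoned that the two methyl groups would raise the energy of the pi orbital. It argued that the cyano group would weaken O5-O8 and lower the barrier. The forecaster concluded that both effects would bring the barrier down. The forecaster assumed a single transition state with no intermediate. O5-O8 was expected to change before C3-O5, with the new bonds to C3 and C6 complete only beyond the transition state. The forecaster judged that the transition state would be central. The proton transfer would come behind the cleavage of O5-O8 in one continuous descent, and the path should run in one stage.

In the calculation that follows, here the level is B3LYP-D3(BJ)/def2-SVP in the gas phase, energies are told in electronic energy and a barrier is measured from the complex of the two partners, save where something else is named. Charges are IAO charges and bond orders are Wiberg bond orders in the IAO basis.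

The bonds to watch are those at O5. Once 2% of the stretch of the path in which the bonds change lies behind, the electronic energy at B3LYP-D3(BJ)/def2-SVP in the gas phase has come to 8.1 kcal/mol above the complex of the two partners; C6-O5 measures 2.45 Å (bond order 0.06), C3-O5 measures 2.42 Å (0.06), H5-O4 measures 1.75 Å (0.10), O5-H5 measures 0.99 Å (0.76), O5-O8 measures 1.50 Å (0.89).

Do the bonds change together or one after the other? Along the path C3-O5 and C6-O5 change together, and along the path H5-O4 and O5-H5 change together. Along the path O5-H5 lags behind C3-O5, and along the path O5-H5 lags behind O5-O8. For O5-O8 and C3-O5, O5-O8 reaches half of its change at 38% of the stretch of the path in which the bonds change, and C3-O5 reaches half of its change at 52% of that stretch. The blind forecast that O5-O8 would change before C3-O5 along the path has the numbers leaning in its favour: they put O5-O8 ahead, though not by enough on every measure for a firm call. The shape of the path comes next: the forecast that the path would run in one stage holds: along the path the bonds change in one stage.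

Where does the transition state lie? The transition state is reached at 33% of the stretch of the path in which the bonds change. On its position, the blind forecast that the transition state would be central does not hold: judged by how far the bond changes have come at the transition state, 24% on average (under 40% early, over 60% late), the transition state is early; the per cent of the stretch says where it lies on the way, which is another measure.

How high is the pass? The calculation assigns the step a barrier of 22.9 kcal/mol above the complex of the two partners, in electronic energy at ωB97M-V/def2-TZVP//B3LYP-D3(BJ)/def2-SVP in the gas phase. On the path itself the step has a barrier of 14.7 kcal/mol above the complex of the two partners, in electronic energy at B3LYP-D3(BJ)/def2-SVP in the gas phase. The blind forecast of 13.0 kcal/mol for the barrier in electronic energy above the complex of the two partners at B3LYP-D3(BJ)/def2-SVP in the gas phase came out 1.7 kcal/mol too low, which counts as a hit.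

The bond to look at now is O5-O8, with C6-O5 and C3-O5 beside it. Once 33% of the stretch of the path in which the bonds change lies behind, the electronic energy at B3LYP-D3(BJ)/def2-SVP in the gas phase has come to 14.7 kcal/mol above the complex of the two partners; C6-O5 measures 2.14 Å (bond order 0.26), C3-O5 measures 2.11 Å (0.27), H5-O4 measures 1.67 Å (0.13), O5-H5 measures 1.00 Å (0.73), O5-O8 measures 1.80 Å (0.54).

The path goes on beyond the point at 33% of that stretch: the energy there is still 74.1 kcal/mol above the minimum at the product end of the path. The calculation gives a reaction energy that comes to -59.4 kcal/mol between the minima at the two ends of the path, in electronic energy at B3LYP-D3(BJ)/def2-SVP in the gas phase.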